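`CCO[C:9]1=[CH:5][CH:6]=[CH:1][C:3](C)(C)[S:8]1>>CCO[C:9](/[CH:5]=[CH:6]\[CH:1]=[C:3](C)C)=[S:8]`

`C[C:3]1(C)[CH:1]=[CH:6][CH:5]=[C:9](c2ccncc2)[S:8]1>>C[C:3](C)=[CH:1]/[CH:6]=[CH:5]\[C:9](c1ccncc1)=[S:8]`

Each of the two reactions drawn here, read from left to right, is a six-electron ring opening of a 2H-thiopyran, in which the bond from sulfur to the saturated ring carbon breaks, to an open-chain thiocarbonyl compound with a cis middle double bond.

One group is swapped between the two drawings: the ethoxy member carries an ethoxy group on C9, joined through its oxygen, and the 4-pyridyl member carries a pyridine ring on C9, joined through the ring carbon opposite the ring nitrogen. Each reactant is a six-membered ring of S8, C9, C5, C6, C1 and C3, with two methyl groups on C3 and with double bonds between C5 and C9 and between C1 and C6. The two reactions run alike from here on. S8-C3 breaks, and no new bond forms between any two atoms. Along the chain, S8-C9 rises to a double bond, C5-C9 drops to a single bond, C6-C5 rises to a double bond, C1-C6 drops to a single bond, and C3-C1 rises to a double bond. The swapped group stands on C9, next to S8, one end of the breaking bond; C9 keeps its three neighbours. Each product is an open chain with S8 as a terminal sulfur on C9 and with the two methyl groups on C3 at the other end.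

The zero of both barriers is the reactant at its lowest located minimum; both kinds of energy rest on the geometries computed at B3LYP-D3(BJ)/def2-SVP, and the harmonic frequencies are computed there too; the numbers compared are barriers at B3LYP-D3(BJ)/def2-SVP in the gas phase; which barrier is the lower is said only for gaps over 1.0 kcal/mol; a free energy here means 298.15 K and an ideal gas at 1 atm for every molecule.

The ethoxy member's barrier stands at 16.4 kcal/mol and the 4-pyridyl member's at 23.8 kcal/mol in electronic energy: the two lie 7.4 kcal/mol apart, and the ethoxy member has the lower barrier.

For the ethoxy member the barrier in free energy is 15.3 kcal/mol, for the 4-pyridyl member it is 22.4 kcal/mol; the gap is 7.1 kcal/mol, and the lower barrier is the ethoxy member's.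

The barriers move by -1.1 kcal/mol for the ethoxy member and by -1.4 kcal/mol for the 4-pyridyl member between electronic energy and free energy; the gap, the 4-pyridyl member's barrier less the ethoxy member's, goes from +7.4 kcal/mol to +7.1 kcal/mol: a move of 0.3 kcal/mol.

Taking the counted pairs of the class together, 263 pairs of 242 reactions, the same change of the kind of energy moves a barrier by 1.6 kcal/mol in the median and a pair's gap by 0.2 kcal/mol, sizes without sign; eight of ten gaps move by 0.7 kcal/mol or less; of the 160 pairs whose gap is called in electronic energy, the order in free energy is the same in 150, the reverse in none and too close to call in 10; this pair is among those counted.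

As for a further pair of this class, the gap in free energy is estimated as the gap in electronic energy, plus or minus 0.7 kcal/mol in eight cases of ten; the barriers themselves move at least twice as far: 1.6 kcal/mol in the median against 0.2 kcal/mol; none of these numbers says how accurate the harmonic treatment is.

Here the gap moves by 0.3 kcal/mol, which is within the allowance of 0.7 kcal/mol; the ethoxy member has the lower barrier in electronic energy and in free energy alike: the order holds.

How often such an estimate holds was counted on some computed cases of the class; for further cases it may hold less often.

On the same geometries the more reliable ωB97M-V/def2-TZVP gives electronic barriers of 25.4 kcal/mol for the ethoxy member and 31.4 kcal/mol for the 4-pyridyl member.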